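`[Ni:1](<-[C:5]1N(c2c(cc(cc2C)C)C)CCN1c1c(cc(C)cc1C)C)([C@@H:2](C(=O)OC)[CH2:4]c1sc(cc1)C(/C=C/c1ccc(cc1)SC)=O)[Cl:3]`

A: Start with the groups on the metal, Ni1, in this step: `[Ni:1](<-[C:5]1N(c2c(cc(cc2C)C)C)CCN1c1c(cc(C)cc1C)C)([C@@H:2](C(=O)OC)[CH2:4]c1sc(cc1)C(/C=C/c1ccc(cc1)SC)=O)[Cl:3]>>[NiH:1]<-1(<-[C:5]2N(c3c(C)cc(cc3C)C)CCN2c2c(cc(cc2C)C)C)(<-[CH:2](=[CH:4]1c1sc(C(/C=C/c2ccc(cc2)SC)=O)cc1)C(OC)=O)[Cl:3]`

B: In the starting complex Ni1 bears a dimesityl imidazolidinylidene carbene and chloride. C5 is the ring carbon between the nitrogens of that five-membered ring, and Cl3 is bonded to Ni1 alone. The remaining group is the alkyl arm bonded through C2, which bears a methyl ester. C4, bonded to C2, holds H4 and a thiophene ring, and that ring carries an unsaturated ketone ending in a benzene ring with a methylthio group.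

A: The energies and structures were taken from OrbMol v2, a neural network potential. Which atoms take part?

B: What happens here is the loss of a beta hydrogen from a nickel alkyl to the metal. As the drawing has it, Ni1-H4 forms while C4-H4 breaks; C4 joins Ni1 as part of the bound alkene.

A: How do I read the end form?

B: Arrows mark atoms through which ligands lend electrons to the metal, and arrows from neighbouring carbons stand for one side-on hold.

A: Does the drawing hide any contact at the start?

B: Though it is not drawn, at the start H4 and C4 are already held by Ni1, an agostic contact.

A: Where do the ligands stand around Ni1?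

B: At the start C2 stands across Ni1 from C5, at the end the former H4 from Cl3, and no rearranged form was calculated.

A: And the groups on the alkene?

B: At the end the two groups on the bound alkene stand on opposite sides of the double bond.

A: What is the shape around the moving hydrogen?

B: Before the step Ni1-H4 is 1.62 Å, at the transition state 1.44 Å, after the step 1.44 Å. Before the step C4-H4 measures 1.22 Å. The saddle-point length of C4-H4 is left out, as the method fixes it less well. Before the step Ni1-C4 stands at 2.11 Å.

A: Does the Ni1-C2 bond respond?

B: Ni1-C2 runs from 1.92 Å before the step to 2.02 Å at the saddle.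

A: And the carbene carbon?

B: Ni1-C5 runs from 1.93 Å before the step to 1.88 Å at the saddle and to 1.86 Å after the step.

A: What happens in the bond joining C2 and C4?

B: Before the step C2-C4 is 1.48 Å, at the saddle point 1.40 Å, after the step 1.37 Å.

A: How does the chloride respond, and the angle at the metal?

B: At the saddle point Ni1-Cl3 measures 2.21 Å; it is 2.16 Å before the step and 2.25 Å after the step. The angle C2-Ni1-Cl3 goes from 99° through 94° at the saddle point to 91°.

A: On to the energies.

B: OrbMol v2 was fitted to ωB97M-V/def2-TZVPD, and a small network trained at that level on like steps corrected the electronic energies.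

A: Which spin state do they use?

B: All three points were computed with paired spins, as a singlet.

A: Where is the zero?

B: The scale is gas-phase electronic energy, from the starting minimum.

A: How far up is the saddle point?

B: The step takes a climb of 5.7 kcal/mol to the saddle point.

A: The barrier rests on a single initial conformer. And the end form?

B: The end lies 4.1 kcal/mol above the start.

A: Does a moving hydrogen alter the count?

B: Zero-point energy is left out of the electronic energies, and a hydrogen moves in this step.

A: What does that leave for the way back?

B: Counting zero-point energy, less than one kcal/mol is left of the reverse barrier.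

A: How do the forward and reverse barriers stand against the method?

B: In one direction, forward or back, the barrier lies near the error of the method.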